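`CC[N+:7](=[CH2:4])[O-:1].C1COC([C:8]#[CH:5])O1`

Five atoms make up the ring in which the bonds change: O1, N7, C4, C5 and C8. Take the reaction as drawn: `CC[N+:7](=[CH2:4])[O-:1].C1COC([C:8]#[CH:5])O1>>CC[N:7]1[CH2:4][CH:5]=[C:8](C2OCCO2)[O:1]1`. As drawn, from left to right, this step is a 1,3-dipolar cycloaddition of a nitrone to an alkyne.

Trust only what the drawing shows. In the nitrone, C4 is a methylene end, doubly bonded to N7. N7 carries the ethyl group and a formal positive charge; O1, singly bonded to N7, carries a formal negative charge. In the alkyne, a triple bond joins C5 and C8. C5 bears a hydrogen, and C8 bears a ring with two oxygen atoms.

Going by the connections, two bonds must form: C4-C5 and O1-C8. C4-N7 drops to a single bond. C5-C8 is drawn as a double bond on the product side. N7 there carries the ethyl group with no charge, and O1 stands bonded to both N7 and C8, which closes the ring. A drawing gives connections and formal charges; energies and distances have to come from the calculation.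

For all that comes next, the level is B3LYP-D3(BJ)/def2-SVP in the gas phase, the energies are given in electronic energy and a barrier is counted from the complex of the two partners, unless something else is named. Likewise, by bond order is meant the Wiberg bond order in the IAO basis, by charge the IAO charge.

How far apart do C4 and C5 stand, and O1 and C8, near the start of the stretch in which the bonds change? 3% of the way along the stretch of the path in which the bonds change, the electronic energy at B3LYP-D3(BJ)/def2-SVP in the gas phase lies 4.8 kcal/mol above the complex of the two partners; C4-C5 measures 2.69 Å (bond order 0.06), O1-C8 measures 2.47 Å (0.07).

N7 stands between C4 and O1 in the nitrone, and C4-N7 and N7-O1 are bonds on which the new ring is built. Where on the path does the transition state lie? The transition state comes at 41% of the stretch of the path in which the bonds change. How far have the bond changes come at that point? Judged by how far the bond changes have come at the transition state, 31% on average (under 40% early, over 60% late), the transition state is early; the per cent of the stretch says where it lies on the way, which is another measure. And how high does that point stand? The calculation gives a 12.4 kcal/mol barrier above the complex of the two partners, in electronic energy at B3LYP-D3(BJ)/def2-SVP in the gas phase. Beside it stands a 15.9 kcal/mol barrier above the complex of the two partners, in electronic energy at ωB97M-V/def2-TZVP//B3LYP-D3(BJ)/def2-SVP in the gas phase. The path runs in one stage.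

C8 keeps its ring with two oxygen atoms throughout the drawing, and C5 keeps its hydrogen. What do C4-C5 and O1-C8 measure near the close of the stretch? 96% of the way along the stretch of the path in which the bonds change, the electronic energy at B3LYP-D3(BJ)/def2-SVP in the gas phase lies 31.8 kcal/mol below the complex of the two partners; C4-C5 measures 1.56 Å (bond order 0.97), O1-C8 measures 1.48 Å (0.95).

The path goes on beyond the point at 96% of that stretch: the energy there is still 14.1 kcal/mol above the minimum at the product end of the path. The step as a whole carries a -45.9 kcal/mol reaction energy between the minima at the two ends of the path, in electronic energy at B3LYP-D3(BJ)/def2-SVP in the gas phase.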